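Study notes, one step: `O=[C:2](O)[CH3:9].CC1CC1(O)[OH:7]>>CC1CC1(O)[O:7][C:2](=O)O.[CH4:9]`.

The forecaster pictured a trade of places between a methyl group and an alkoxy group, all through one four-membered arrangement. Partner A is `CC1CC1(O)[OH:7]`, which bears H7 and O7, and partner B is `[CH3:9][C:2](=O)O`, which bears C2 and C9.

First, what the drawing gives. In partner B the methyl carbon C9 sits on the carboxyl carbon C2, and C2 also carries a carbonyl oxygen and a hydroxyl group. Partner A is built on a three-membered carbon ring. One ring carbon bears two hydroxyl groups, and O7 with its H7 belongs to one of them. A second ring carbon bears a methyl group, and the third is a plain methylene. Four bonds change across the arrow: H7-C9 forms and O7-C2 forms, while O7-H7 breaks and C9-C2 breaks. On the right stand methane and a ring compound in which O7 is bonded to C2, and C2 keeps its carbonyl oxygen and its hydroxyl group.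

The forecaster reasoned that the step would be hard on several counts. It judged the C9-C2 bond to be strong and unpolarized. The methyl carbon would have to take a hydrogen from an oxygen while its bond to C2 was only partly gone. That carbon should then carry carbanion-like character with nothing to stabilize it. The carbonyl on C2 was thought to help a little by letting O7 add in a tetrahedral way. The forecaster judged the ring and its other hydroxyl group too remote from the breaking bond to do much. The forecaster thought that moving a hydrogen across a four-membered arrangement would add a further cost. From these points the forecaster concluded with a single figure for the barrier.

For the saddle point the forecaster reasoned that C9-C2 must be largely severed before the methyl carbon could accept the hydrogen. That should put the transition state toward the product side, with C9-C2 stretched and H7-C9 already substantially formed. The heavy-atom reorganization was expected to place the saddle late.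

Now the calculation. The path has a single stage. For the energies below, the level is M06-2X/def2-TZVP//B3LYP-D3(BJ)/def2-SVP in the gas phase and the energies are given in electronic energy, unless something else is named; a barrier is counted from the complex of the two partners.

How high is the climb from the complex to the saddle point? Keeping the structures of the saddle point and of the minima on both sides as B3LYP-D3(BJ)/def2-SVP gave them, the barrier in electronic energy above the complex of the two partners in the gas phase is 83.5 kcal/mol at B3LYP-D3(BJ)/def2-SVP, 85.3 kcal/mol at ωB97M-V/def2-TZVP and 84.7 kcal/mol at M06-2X/def2-TZVP. The blind forecast of 72.0 kcal/mol for the barrier in electronic energy above the complex of the two partners at M06-2X/def2-TZVP//B3LYP-D3(BJ)/def2-SVP in the gas phase came out 12.7 kcal/mol too low. Across the whole step the calculation arrives at a -1.6 kcal/mol reaction energy in electronic energy between the minima at the two ends of the path at M06-2X/def2-TZVP//B3LYP-D3(BJ)/def2-SVP in the gas phase.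

What does it cost to bring each partner into its saddle-point shape? The electronic distortion energy of partner B at B3LYP-D3(BJ)/def2-SVP in the gas phase, 54.2 kcal/mol, is larger than that of partner A, 29.3 kcal/mol. Beside these two stands an electronic interaction energy of -12.6 kcal/mol between the two distorted partners at the transition state at B3LYP-D3(BJ)/def2-SVP in the gas phase.

Next the frontier orbitals, which I want on record for both directions. Partner A brings the HOMO of partner A at -6.9 eV at B3LYP-D3(BJ)/def2-SVP and the LUMO of partner A at 1.3 eV at B3LYP-D3(BJ)/def2-SVP. Partner B brings the HOMO of partner B at -7.6 eV at B3LYP-D3(BJ)/def2-SVP and the LUMO of partner B at 0.2 eV at B3LYP-D3(BJ)/def2-SVP. The gap from the HOMO of partner B to the LUMO of partner A at B3LYP-D3(BJ)/def2-SVP, 9.0 eV, is larger than the gap from the HOMO of partner A to the LUMO of partner B at B3LYP-D3(BJ)/def2-SVP, 7.1 eV.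

A note on definitions before going on: the charges are IAO charges and the bond orders are of Wiberg's kind, in the IAO basis, at B3LYP-D3(BJ)/def2-SVP. As for charge, partner A has given up 0.14 e of charge at the transition state, and partner B has taken up 0.14 e of charge at the transition state.

Now the geometry, one bond at a time. The path ends with H7-C9 at 1.10 Å at the product end of the path. The saddle point itself shows H7-C9 at 1.38 Å at the transition state. The forecast of 1.45 Å for H7-C9 came out 0.07 Å too long, which counts as a hit.

Turning to the carbon-carbon bond at C2, the path opens with C9-C2 at 1.50 Å at the reactant end of the path. The optimised saddle point has C9-C2 at 1.96 Å at the transition state. The forecast of 2.15 Å for C9-C2 came out 0.19 Å too long.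

Two bonds at O7 remain. For the hydroxyl bond I note O7-H7 at 0.97 Å at the reactant end of the path and O7-H7 at 1.22 Å at the transition state. For the new carbon-oxygen bond I note O7-C2 at 1.33 Å at the product end of the path and O7-C2 at 1.65 Å at the transition state.

Bond orders next, the two pairs in turn. The bond order of H7-C9 at the transition state, 0.34, is smaller than that of O7-C2, 0.58. The bond order of C9-C2 at the transition state, 0.45, is larger than that of O7-H7, 0.39.

Then the progress of each bond. H7-C9 has covered 35% of the way to its product bond order at the transition state. O7-C2 has covered 54% of the way to its product bond order, O7-H7 has covered 54% of the way to its product bond order, and C9-C2 has covered 55% of the way to its product bond order. O7-C2, O7-H7 and C9-C2 are about equally far along at the transition state. On average the four forming and breaking bonds stand at 50% of their change in bond order at the transition state. The blind forecast that the transition state would be late does not hold: the saddle point is central.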